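`CN(C)[N:9](C)[O:4][CH3:2]`

Bond C2-N9 has to be made and bond C2-O4 has to be broken in `CN(C)[N:9](C)[O:4][CH3:2]>>CN(C)[N+:9](C)([O-:4])[CH3:2]`. What changes in this step is this: a carbon-nitrogen bond forms and a carbon-oxygen bond breaks; the class of this step holds steps that start from one molecule, taken from two public data sets and computed anew, that share one pattern of such changes with it. In the steps of one class the same bonds change and the same ones share an atom; the members have at most 10 non-hydrogen atoms.

What is the starting molecule? It is an open-chain hydrazine, with two nitrogen atoms joined by a single bond. One of them, N9, is neutral and has three bonds: to a methyl group, to the oxygen O4 and to its nitrogen neighbour. That neighbour carries two methyl groups. O4 has two bonds, to N9 and to C2, and C2 is a methyl carbon with three hydrogens: a methoxy group stands on N9.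

Which atoms react, and how are they arranged? The three reacting atoms are C2, O4 and N9. In the reactant O4 lies between the other two, with C2 and N9 both bonded to it and not to each other. At the saddle point these reacting atoms form a ring of three atoms.

What is new in the product? C2-N9 is the new bond, and C2-O4 is lost. N9 now bears four bonds, to two methyl carbons, to O4 and to the dimethylamino nitrogen, and it has a formal positive charge. O4 now bears one bond and a formal negative charge, and the molecule as a whole is neutral.

Geometries from B3LYP-D3(BJ)/def2-SVP; on them electronic energies in the gas phase, barriers from the minimum at the reactant end of the path.

Between B3LYP-D3(BJ)/def2-SVP and ωB97M-V/def2-TZVP this step's barrier moves by -2.6 kcal/mol: from 76.6 kcal/mol to 74.0 kcal/mol. Eight of ten of the 120 steps of its class computed alike show a move between -2.1 kcal/mol and +3.6 kcal/mol, with a median of -0.6 kcal/mol: this step lies under the lower end of that span. A median move of -0.6 kcal/mol is less than the scatter around it: the allowance counts for more than the median; for a next step computed alike expect the barrier at ωB97M-V/def2-TZVP within 4.2 kcal/mol of its barrier at B3LYP-D3(BJ)/def2-SVP plus the class's median: the sum lay that near in eight of ten or more of the steps counted. With nothing added this step's barriers at B3LYP-D3(BJ)/def2-SVP and at ωB97M-V/def2-TZVP lie 2.6 kcal/mol apart; adding the median gives 76.0 kcal/mol and leaves 2.0 kcal/mol: within the allowance; that allowance is the span's longer side from the median: a step can lie beyond the end nearer the median and within the allowance. This step belongs to the 120 steps counted.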